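What happens, bond by bond, in `C=[C:6]([O:1]N)[CH:9]=[C:4](C)C>>C=[C:6]=[CH:9][C:4](C)(C)[O:1]N`, and how high is the climb?

Seeing only these structures, the forecaster thought of a shift of the aminooxy group from one end of a three-carbon fragment to the other. Let us read the drawing slowly with that thought in mind. On the left, O1 is bonded to C6, and C6 also carries a methylene end and a bond to C9. C9 is double-bonded to C4, and C4 bears two methyl groups. The amino group stays on O1 on both sides of the arrow. On the right, O1 is bonded to C4. So C6-O1 breaks and C4-O1 forms, while C4-C9 drops to a single bond and C6-C9 rises to a double bond. C6 ends as the middle carbon of an allene, and C4 ends as a saturated carbon.

From there the forecaster pictured a ring of four atoms, O1, C6, C9 and C4, with the oxygen bridging the two ends. The forecaster reasoned that a concerted shift of this kind would be disfavoured by its orbitals. It thought that the oxygen would have to stretch across the fragment and that the carbon skeleton would have to bend to let the allene develop. Some help should come from the two methyl groups on C4, which should stabilize positive charge developing at that carbon. The forecaster argued that the aminooxy group would be a reasonable leaving group. It reasoned that the gas phase would offer no solvent to stabilize that charge. The forecaster judged that the orbital penalty would outweigh the help, and it concluded with one figure for the barrier.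

For the look of the transition state, the forecaster reasoned that the reaction would be roughly thermoneutral, since it would trade a conjugated diene with a vinyl ether oxygen for an allene with a tertiary oxygen substituent. The transition state should then sit near the middle of the path. Both carbon-oxygen bonds should be stretched to similar lengths there, with C6-O1 expected to be slightly shorter than C4-O1.

Now to the calculation, and to the convention for its energies: energies are given in electronic energy at M06-2X/def2-TZVP//B3LYP-D3(BJ)/def2-SVP in the gas phase, unless something else is named, and a barrier is counted from the minimum at the reactant end of the path. Starting from the reactant, the climb to the saddle point comes out as a barrier of 72.9 kcal/mol in electronic energy above the minimum at the reactant end of the path at M06-2X/def2-TZVP//B3LYP-D3(BJ)/def2-SVP in the gas phase. The blind forecast of 45.0 kcal/mol for the barrier in electronic energy above the minimum at the reactant end of the path at M06-2X/def2-TZVP//B3LYP-D3(BJ)/def2-SVP in the gas phase came out 27.9 kcal/mol too low. Across the whole step, the calculation has a reaction energy of 18.6 kcal/mol in electronic energy between the minima at the two ends of the path at M06-2X/def2-TZVP//B3LYP-D3(BJ)/def2-SVP in the gas phase. At this level, the step is further uphill than the forecaster's guess of a roughly thermoneutral reaction. The path runs in one stage, and its saddle point carries a single imaginary frequency of 274i cm-1.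

Let us take the two carbon-oxygen bonds one at a time, beginning with the one that breaks. The reactant has C6-O1 measuring 1.37 Å at the reactant end of the path. The saddle point has C6-O1 measuring 2.15 Å at the transition state. The forecast of 2.00 Å for C6-O1 came out 0.15 Å too short, which counts as a hit. On the forming bond, the optimised saddle point has C4-O1 measuring 2.19 Å. The forecast of 2.10 Å for C4-O1 came out 0.09 Å too short, which counts as a hit. The product then has C4-O1 measuring 1.44 Å at the product end of the path.

Lengths give the geometry; for the electrons we need one more convention: by bond order is meant the Wiberg bond order in the IAO basis, by charge the IAO charge, at B3LYP-D3(BJ)/def2-SVP. At the saddle point the two carbon-oxygen bonds show a bond order of 0.34 for C4-O1 at the transition state and a bond order of 0.32 for C6-O1. The carbon frame shows a bond order of 1.35 for C4-C9 and a bond order of 1.51 for C6-C9.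

Look next at the charge on the oxygen as it travels: the reactant has O1 with a charge of -0.27 e at the reactant end of the path, and the saddle point has O1 with a charge of -0.41 e at the transition state. The carbon it leaves is the other atom to watch: the reactant has C6 with a charge of 0.21 e at the reactant end of the path, and the saddle point has C6 with a charge of 0.13 e at the transition state.

Now put the two carbon-oxygen bonds on a common scale. C4-O1 stands at 36% of its change in bond order, and C6-O1 stands at 69% of its change in bond order. C6-O1 is further along than C4-O1 at the transition state. The vibration across the saddle point tells the same two bonds apart: C6-O1 makes up 72% of the stretching of the two forming and breaking bonds in the imaginary mode, while C4-O1 makes up 28% of the stretching of the two forming and breaking bonds in the imaginary mode. The two forming and breaking bonds have made 53% of their change in bond order on average at the transition state. The blind forecast that the transition state would be central holds: the saddle point is central.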